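Look at the reactant, `[H]/N=N/[CH2:1][CH:5]=[C:6]=N`, and at the product, `[H]\N=[CH:6]/[CH:5]=[CH:1]\N=N\[H]`, and ask what somebody who has only these two drawings would think. The forecaster reasoned that a hydrogen bridging the two outer carbons of a three-carbon unit should overlap poorly with both of them at once. It reasoned that a shift of this kind should be costly. The forecaster thought that the cumulated carbon would accept a hydrogen and bend with some willingness, and that the conjugation developing in the product would take something off the cost. The forecaster judged that the diazene group and the imine nitrogen would help only slightly, so the barrier was expected to stay large.

What do the drawings themselves tell you? H1 sits on C1 in the reactant and on C6 in the product. C1-H1 breaks and C6-H1 forms. C6-C5 drops to a single bond, and C1-C5 rises to a double bond. The reacting atoms C1, H1, C6 and C5 make a ring of four at the saddle point. The product side is one molecule, so this is a rearrangement within one chain.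

And where would the hydrogen stand at the saddle point? The forecaster expected both partial bonds to H1 to be long and alike in length. It reasoned that the product should be the more stable side, so the hydrogen should lie somewhat closer to C1 than to C6. The forecaster concluded that the difference would be slight, and that the transition state should count as central.

Now to the calculation, geometry first. The saddle point shows C1-H1 at 1.55 Å and C6-H1 at 1.41 Å at the transition state. Set side by side: C6-H1 at the transition state, 1.41 Å, is shorter than C1-H1, 1.55 Å. The forecaster's guess that the hydrogen would lie somewhat closer to C1 than to C6 does not hold.

How much bonding is there in each contact? A word on the measure: bond orders are Wiberg bond orders in the IAO basis and charges are IAO charges, at B3LYP-D3(BJ)/def2-SVP on the data set's geometries. The calculation gives a bond order of 0.38 for C1-H1 at the transition state and a bond order of 0.44 for C6-H1. The carbon chain shows a bond order of 1.54 for C6-C5 and a bond order of 1.26 for C1-C5. As shares of the whole change: C1-H1 stands at 59% of its change in bond order, and C6-H1 stands at 48% of its change in bond order. On the average of the two: the two forming and breaking bonds have made 54% of their change in bond order on average. What charge does the bridging hydrogen carry? The calculation gives H1 with a charge of 0.13 e, beside C6 with a charge of 0.13 e and C1 with a charge of -0.02 e.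

Now you need energies, and a convention for them: unless something else is named, an energy here is an electronic energy at B3LYP-D3/TZVP in the gas phase, and a barrier is counted from the reactant as the data set optimised it on its own. The RGD1 data set reports no path followed from this saddle point at a DFT level; it assigned the saddle point to this reaction with a trained classifier; the energies, at B3LYP-D3/TZVP, are the set's own, and the bond orders and charges are ours, at B3LYP-D3(BJ)/def2-SVP on the set's geometries. The data set lists this step in the opposite direction: the side told here as the reactant is the one that it lists as the product, and the barrier told here is counted from the data set's own energies of the saddle point and of that side.

How high is the climb? The calculation gives a 71.0 kcal/mol barrier in electronic energy at B3LYP-D3/TZVP in the gas phase (above the reactant as the data set optimised it on its own). Between the two sides it gives a reaction energy of -6.4 kcal/mol in electronic energy at B3LYP-D3/TZVP in the gas phase (between the molecules of the two sides, each as the data set optimised it on its own). For the way back it gives a reverse barrier of 77.4 kcal/mol in electronic energy at B3LYP-D3/TZVP in the gas phase (above the product as the data set optimised it on its own).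

That leaves the verdicts, item by item. On the barrier: the blind forecast of 58.0 kcal/mol for the barrier in electronic energy at B3LYP-D3/TZVP in the gas phase (above the reactant as the data set optimised it on its own) lies 13.0 kcal/mol under the calculated value. On the look of the transition state: the blind forecast that the transition state would be central holds: the transition state is central. On the breaking bond: the blind forecast of 1.40 Å for C1-H1 at the transition state is 0.15 Å shorter than the calculated value and counts as a hit. On the forming bond: the forecast of 1.45 Å for C6-H1 is 0.04 Å longer than the calculated value and counts as a hit.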